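`C[C:4]1=[C:9](Oc2ccccc2)[CH2:1]O[CH2:3]1>>C[c:4]1[c:9](Oc2ccccc2)[cH:1]o[cH:3]1.[H][H]`

`C[C:4]1=[C:9](C(F)F)[CH2:1]O[CH2:3]1>>C[c:4]1[c:9](C(F)F)[cH:1]o[cH:3]1.[H][H]`

Taken from left to right as drawn, the one reaction is a loss of dihydrogen from a five-membered ring (a 1,4-elimination across the ring) and so is the other.

Single change between the two structures: the phenoxy member has a phenoxy group on C9, and the difluoromethyl member has a difluoromethyl group on that same atom. Phenoxy attaches to C9 through its oxygen, difluoromethyl through its carbon. Left-hand side, both reactions: one molecule, a five-membered ring made of C1, C9, C4, C3 and the ring oxygen, with two hydrogens on each of C1 and C3 and a double bond between C9 and C4. Right-hand side, both reactions: two molecules, the ring with its changed bonds, and dihydrogen. New on the right: H1-H3, the bond of the dihydrogen molecule. Gone from the left: H1-C1 and C3-H3, one hydrogen from each of the two ring carbons bound to the oxygen. C1-C9 rises to a double bond, C4-C3 rises to a double bond, and C9-C4 drops to a single bond. Where the group sits, on both sides: directly on C9, an atom whose bonds to C1 and C4 both change. C9 is next to C1, the carbon of H1-C1. C4 stands between C9 and C3, so the carbon of C3-H3 is further off.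

Which member has the lower, that is the more negative, reaction energy is said only for differences above 1.0 kcal/mol; both reaction energies are defined alike: the difference between the separate, relaxed molecules of the two sides, with the left-hand side subtracted; the structures of reactants and products were optimised once, at B3LYP-D3(BJ)/def2-SVP, and their harmonic frequencies come from that level too; the reaction energies compared come from the single level B3LYP-D3(BJ)/def2-SVP, for the gas phase; free energy is meant at 298.15 K, with each molecule as an ideal gas at 1 atm; two product molecules have more free motion than the one reactant had, and only the free energy counts that gain of entropy.

The phenoxy member's reaction energy in electronic energy amounts to 15.5 kcal/mol, the difluoromethyl member's to 13.4 kcal/mol, so that the difluoromethyl member lies 2.1 kcal/mol lower.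

In free energy the phenoxy member shows a reaction energy of 1.5 kcal/mol, the difluoromethyl member one of -0.6 kcal/mol; the difference comes to 2.1 kcal/mol, and the lower value belongs to the difluoromethyl member.

The difluoromethyl member's reaction energy less the phenoxy member's equals the energy of an exchange on paper, in which the difluoromethyl member's reaction runs forwards and the phenoxy member's backwards.

The step from electronic energy to free energy changes the reaction energy of the phenoxy member by -14.0 kcal/mol and that of the difluoromethyl member by -14.0 kcal/mol: the difference stays at -2.1 kcal/mol, the same to the tenth.

For this class the count runs over 213 pairs, which draw on 178 reactions: signs aside, the median is 14.7 kcal/mol for a reaction energy's shift and 0.2 kcal/mol for a difference's change, and 0.4 kcal/mol bounds the change in eight pairs out of ten; a lower member can be named in electronic energy in 88 pairs: in free energy the same member is lower in 74, the other in none, and the call is too close in 14; this pair is part of that count.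

On a further pair from this class, the difference in free energy can be put equal to the one in electronic energy, a rule that is off by 0.4 kcal/mol or less eight times out of ten; the lower member stays the lower in 74 of 88 pairs that can be ranked; single reaction energies are shifted at least twice as much, 14.7 kcal/mol against 0.2 kcal/mol in the median; agreement between the two settings is counted; the accuracy of the harmonic treatment is a separate matter.

The rule holds exactly here: the difference is the same to the tenth at both settings; the ranking is the same both times: the difluoromethyl member lies lower in electronic energy and in free energy.

How often such an estimate holds was counted on some computed cases of the class; for further cases it may hold less often.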